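Bonds to make and break, read straight off the labels in `c1cc([C:8]([CH:5]=[C:2]=[O:4])=[O:10])ccn1.CO[C:9]#[CH:1]>>CO[c:9]1[o:10][c:8](-c2ccncc2)[cH:5][c:2](=[O:4])[cH:1]1`: O10-C9 and C2-C1 are the new bonds, and no bond is broken outright. As drawn, from left to right, this step is a [4+2] cycloaddition of an alpha-oxoketene with an alkyne to a 4H-pyran-4-one.

Left side, first molecule, `[O:4]=[C:2]=[CH:5][C:8](=[O:10])c1ccncc1`: a ketene unit joined directly to a ketone. C2 is the central ketene carbon, double-bonded to O4 on one side and to C5 on the other, and it carries no hydrogen. C5 bears one hydrogen and links the ketene unit to C8, the ketone carbon. C8 is double-bonded to O10, and its remaining bond goes to a pyridine ring, at the ring carbon opposite the ring nitrogen. The second molecule, `[CH:1]#[C:9]OC`, is methoxyacetylene. C9 and C1 are its two alkyne carbons: C9 carries the methoxy group through that group's oxygen, and C1 is the terminal carbon with one hydrogen.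

Right side, `CO[c:9]1[cH:1][c:2](=[O:4])[cH:5][c:8](-c2ccncc2)[o:10]1`: one new six-membered ring with one oxygen in it. Its atoms in sequence are O10, C9, C1, C2, C5 and C8, and C8 closes back onto O10. The ring oxygen is the old ketone oxygen O10, now singly bonded to both C8 and C9. O10-C8 drops to a single bond. C5-C2 drops to a single bond as well. C8-C5 rises to a double bond. C9-C1 starts as a triple bond and is drawn as a double bond in the product. C2 carries O4 as the ketone of the new ring.

The geometries come from B3LYP-D3(BJ)/def2-SVP and stay the same at both levels; reaction energies are differences between the separate, relaxed molecules of the two sides; electronic energies in the gas phase are used throughout. From B3LYP/def2-SVP to B3LYP-D3(BJ)/def2-SVP this step's reaction energy goes from -70.5 kcal/mol to -76.5 kcal/mol: the reaction energy shifts by -6.0 kcal/mol. Within the class, over 277 counted steps, the shift has a median of -6.0 kcal/mol, eight of ten from -7.2 kcal/mol to -4.8 kcal/mol; this step is among those counted and lies inside that span. On a further step of the class, take 6.0 kcal/mol off the value at B3LYP/def2-SVP, and the result estimates its reaction energy at B3LYP-D3(BJ)/def2-SVP, give or take 1.2 kcal/mol, that span's farthest reach from its median; it is the shift's spread that the margin measures: how near either level comes to the true value is another matter. On this step -70.5 kcal/mol less 6.0 kcal/mol gives -76.5 kcal/mol, which is the value computed at B3LYP-D3(BJ)/def2-SVP to the tenth.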